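Begin with the ring of six reacting atoms at the saddle point, and find its members in the reaction as drawn: `c1csc(/[CH:9]=[CH:5]/[CH:6]=[CH2:2])c1.CC(=O)OC[CH:7]=[O:3]>>CC(=O)OC[C@@H:7]1[CH2:2][CH:6]=[CH:5][C@H:9](c2cccs2)[O:3]1`. As drawn, from left to right, this step is a hetero-Diels-Alder reaction of a diene with a heterodienophile.

Walk round the ring with me. C2 is the methylene end of the diene `[CH2:2]=[CH:6]/[CH:5]=[CH:9]/c1cccs1`, and C9, at the other end of the diene, carries the five-membered sulfur ring. C7 and O3 are the carbon and the oxygen of the aldehyde group in `CC(=O)OC[CH:7]=[O:3]`, and C7 carries the acetoxymethyl group. Which bonds must change? Two bonds form: C2-C7 and C9-O3. C7-O3 drops to a single bond. C2-C6 and C5-C9 drop to a single bond as well, and C6-C5 rises to a double bond. What you get is `CC(=O)OC[C@@H:7]1[CH2:2][CH:6]=[CH:5][C@H:9](c2cccs2)[O:3]1`, in which C7 and C9 are both bonded to O3.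

The saddle point of this step has the endo shape. It and the minima on both sides were optimised at B3LYP-D3(BJ)/def2-SVP. Every other level you meet here is a single point on those same geometries. So what is open? How high is the barrier at each level? How far does the number differ from one level to another? And what does each level give for the reaction energy?

One convention first: unless something else is named, an energy here is an electronic energy at B3LYP-D3(BJ)/def2-SVP in the gas phase and a barrier is counted from the separated molecules.

You take the differences before the barriers themselves, one level at a time, each against the level of the geometry. With B3LYP-D3(BJ)/def2-SVP as the reference, B3LYP/6-31G(d)//B3LYP-D3(BJ)/def2-SVP gives a barrier, counted from the separated molecules, that is 7.5 kcal/mol higher, in electronic energy in the gas phase. What does the next level give? With B3LYP-D3(BJ)/def2-SVP as the reference, M06-2X/6-311+G(d,p)//B3LYP-D3(BJ)/def2-SVP gives a barrier, counted from the separated molecules, that is 4.9 kcal/mol higher, in electronic energy in the gas phase. Now keep the method name and take another basis set: what then? With B3LYP-D3(BJ)/def2-SVP as the reference, M06-2X/def2-TZVP//B3LYP-D3(BJ)/def2-SVP gives a barrier, counted from the separated molecules, that is 6.5 kcal/mol higher, in electronic energy in the gas phase. Which shift belongs to the remaining level? With B3LYP-D3(BJ)/def2-SVP as the reference, ωB97X-D/def2-TZVP//B3LYP-D3(BJ)/def2-SVP gives a barrier, counted from the separated molecules, that is 6.0 kcal/mol higher, in electronic energy in the gas phase.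

With the shifts in hand, what are the barriers themselves, in the same order of levels? Level after level on the same structures (the saddle point and the minima on both sides, from B3LYP-D3(BJ)/def2-SVP), the barrier in electronic energy above the separated molecules in the gas phase reads 15.4 kcal/mol at B3LYP-D3(BJ)/def2-SVP, 22.9 kcal/mol at B3LYP/6-31G(d), 20.3 kcal/mol at M06-2X/6-311+G(d,p), 21.9 kcal/mol at M06-2X/def2-TZVP and 21.4 kcal/mol at ωB97X-D/def2-TZVP.

Now the reaction energies, and you read them in that same order. The calculation opens with a -21.7 kcal/mol reaction energy between the separate, relaxed molecules of the two sides, in electronic energy at B3LYP-D3(BJ)/def2-SVP in the gas phase. Next stands a -9.3 kcal/mol reaction energy between the separate, relaxed molecules of the two sides, in electronic energy at B3LYP/6-31G(d)//B3LYP-D3(BJ)/def2-SVP in the gas phase. Then comes a -24.9 kcal/mol reaction energy between the separate, relaxed molecules of the two sides, in electronic energy at M06-2X/6-311+G(d,p)//B3LYP-D3(BJ)/def2-SVP in the gas phase. The step after that in your list is a -23.1 kcal/mol reaction energy between the separate, relaxed molecules of the two sides, in electronic energy at M06-2X/def2-TZVP//B3LYP-D3(BJ)/def2-SVP in the gas phase. The list closes with a -21.7 kcal/mol reaction energy between the separate, relaxed molecules of the two sides, in electronic energy at ωB97X-D/def2-TZVP//B3LYP-D3(BJ)/def2-SVP in the gas phase.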